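I start with what the forecaster had. It could see the structures, the bonds that change, the level and the medium. It could see no number of the calculation. I take the same seat and read the drawing.

The reactant is `CC(C)C[C@H:7]1[CH:2]=[CH:4][CH2:1][S:3]1(=O)=O`. The ring has five atoms. Going round it, I meet S3, C7, C2, C4 and C1. Sulfur carries two oxygens. C7 carries the isobutyl group, and C1 is a plain methylene end. C2 and C4 share the double bond of the ring. The products are the diene `C=C/C=C/CC(C)C` and `O=S=O`.

The step drawn here, read from left to right, is a cheletropic loss of sulfur dioxide from a 3-sulfolene to a diene.

I fix the bond changes now. C7-S3 breaks. C1-S3 breaks. C7-C2 rises to a double bond. C4-C1 rises to a double bond. C2-C4 drops to a single bond. That is all the drawing gives me.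

Here is how the forecaster reasoned. The two carbon-sulfur bonds were expected to differ. The forecaster reasoned that partial radical or cationic character would be better stabilised on the secondary carbon C7 than on the unsubstituted C1. So C7-S3 should run ahead and be the longer bond at the transition state. The forecaster guessed a length for each of the two.

For the barrier, the forecaster reasoned from the range it associated with thermal loss of sulfur dioxide from such rings. The alkyl group should take a little off that range. The forecaster guessed one value from there.

For the position of the transition state, the forecaster expected the reaction to gain entropy and to be close to neutral in enthalpy. The transition state should therefore sit near the middle of the path. Both bonds to sulfur would be stretched there but not yet severed.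

Now the calculation. I take the substituted side and commit to it. The optimised reactant has a C7-S3 distance of 1.86 Å at the reactant end of the path. The saddle point shows a C7-S3 distance of 2.43 Å at the transition state. The forecast of 2.40 Å for C7-S3 is 0.03 Å shorter than the calculated value and counts as a hit.

Next comes the methylene side. In the reactant I find a C1-S3 distance of 1.84 Å at the reactant end of the path. The saddle point has a C1-S3 distance of 2.19 Å at the transition state. The forecast of 2.22 Å for C1-S3 is 0.03 Å longer than the calculated value and counts as a hit.

The geometry is settled, so I move to the energy. The level is ωB97M-V/def2-TZVP//B3LYP-D3(BJ)/def2-SVP in the gas phase and the energies are given in free energy (low modes after Grimme, 1 atm), unless something else is named; a barrier is counted from the minimum at the reactant end of the path. For the whole step the calculation has a reaction energy in free energy (low modes after Grimme, 1 atm) between the minima at the two ends of the path at ωB97M-V/def2-TZVP//B3LYP-D3(BJ)/def2-SVP in the gas phase that comes to 9.8 kcal/mol. At this level and between these minima, the step is more uphill than the forecast of a near-neutral enthalpy with a gain in entropy implies. How high is the climb? It comes out as a barrier of 29.5 kcal/mol in free energy (low modes after Grimme, 1 atm) above the minimum at the reactant end of the path at ωB97M-V/def2-TZVP//B3LYP-D3(BJ)/def2-SVP in the gas phase. The blind forecast of 32.0 kcal/mol for the barrier in free energy (low modes after Grimme, 1 atm) above the minimum at the reactant end of the path at ωB97M-V/def2-TZVP//B3LYP-D3(BJ)/def2-SVP in the gas phase lies 2.5 kcal/mol over the calculated value.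

One question remains: where on the path does the saddle point stand? I need the electrons for that. The charges are IAO charges and the bond orders are of Wiberg's kind, in the IAO basis, at B3LYP-D3(BJ)/def2-SVP. I begin on sulfur, which holds a charge of 1.89 e on S3 at the reactant end of the path. The saddle point has a charge of 1.51 e on S3 at the transition state.

Then I go along the carbon chain. There the saddle point has a bond order of 1.38 for C7-C2, a bond order of 1.33 for C4-C1 and a bond order of 1.51 for C2-C4. The two bonds to sulfur stand at a bond order of 0.29 for C7-S3 and a bond order of 0.42 for C1-S3.

Now I count the progress, one bond at a time. C7-S3 has made 62% of its change in bond order. C1-S3 has made 45% of its change in bond order. On average the two breaking bonds stand at 53% of their change in bond order. Along the path the bonds change in one stage. The blind forecast that the transition state would be central holds: the saddle point is central.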